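How high is the barrier when the methyl radical adds to this substrate, `c1cc(OCc2ccccc2)c([C@@H]2CC(c3[c:5](O2)[cH:1][cH:4]cc3)=O)cc1.[CH3:8]>>[CH3:8][C@@H:1]1[CH:4]=CC=C2[C:5]1O[C@H](c1c(OCc3ccccc3)cccc1)CC2=O`, and how long is the C1-C8 distance at the transition state?

The forecaster reasoned from the structures alone that C1 would turn tetrahedral and that the ring would give up its aromatic stabilisation. That loss was expected to be the main source of the barrier. The forecaster assumed that a carbon-carbon sigma bond gained at the expense of a pi bond would keep the step exothermic.

The unpaired electron in the adduct was expected to be shared over C5, C4 and the ring carbon para to C1. The forecaster argued that the ring oxygen on C5 would give some lone-pair stabilisation. The forecaster judged that the ring carbon carrying the ketone would lie close to a node of the spin, and that the carbonyl could only make the ring slightly poorer in electrons. C1 was thought to be open to attack, and the benzyloxyphenyl group was thought to be too remote to matter.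

The forecaster expected a barrier close to that of methyl addition to plain benzene, perhaps slightly lower. It assumed that dispersion attraction between the fragments would help a little. An exothermic addition of such a height should have an early transition state, with the methyl group only slightly pyramidalised and the forming C1-C8 bond long.

Now let us turn to the step itself. The drawing shows an attack of a small carbon radical at a ring carbon of a six-membered aromatic ring. In the product C1 is tetrahedral, C1-C8 is a new bond, and C5-C1 and C1-C4 have dropped to single bonds.

Before any energy, we need the terms of the comparison: gas-phase electronic energy is meant, measured from the separate molecules. The energies and coordinates were taken from the neural network potential OrbMol v2.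

The addition faces a barrier that comes to 7.9 kcal/mol. The blind guess of 8.0 kcal/mol for the barrier lies 0.1 kcal/mol over the calculated value. The step as a whole carries a -19.2 kcal/mol reaction energy between the isolated, relaxed molecules of both sides. The path started from one initial conformer.

Let us look at the ring bonds around C1. The reactant shows C5-C1 of length 1.39 Å at the path's reactant end and a C1-C4 distance of 1.38 Å at the path's start. The transition state has a C5-C1 separation of 1.42 Å at the saddle and a C1-C4 distance of 1.40 Å at the saddle. The product has C5-C1 measuring 1.50 Å at the path's end and a C1-C4 distance of 1.50 Å in the path's last minimum, along with C1-C8 at 1.54 Å at the product end of the path.

That leaves your second question, the new bond at the transition state. The optimised structure there has C1-C8 measuring 2.20 Å in the transition state. The forecast of 2.29 Å for C1-C8 is 0.09 Å longer than the calculated value. The potential approximates ωB97M-V with def2-TZVPD. One shift fitted to DFT on steps of this kind raised the energy of the separated reactants by four tenths of a kcal/mol.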